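Start with what the drawing tells you: `COC(=O)[C:6]([C:2](C)=[CH2:5])=[CH2:8].FC(F)[CH:1]=[O:9]>>COC(=O)[C:6]1=[C:2](C)[CH2:5][C@@H:1](C(F)F)[O:9][CH2:8]1`. Look at the left-hand molecule. C6 carries the ester group, C2 carries a methyl group, and these two carbons are joined to each other. Each of them also holds a methylene end by a double bond: C5 on C2, C8 on C6. In the second molecule, C1 is the aldehyde carbon: it carries a difluoromethyl group and is bonded to O9 by a double bond.

Which bonds must change? C5-C1 forms and C8-O9 forms, and these two new bonds close a ring of six atoms in the product, with the ester group on C6. C1-O9 drops to a single bond, as do C5-C2 and C6-C8, and C2-C6 rises to a double bond. As drawn, from left to right, this step is a hetero-Diels-Alder reaction of a diene with a heterodienophile.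

At the saddle point the reacting atoms form a ring of six atoms, and the arrangement is endo, with the difluoromethyl group as the reference group. That saddle point and the minima on both sides were optimised at B3LYP-D3(BJ)/def2-SVP; every other level here is a single point on those geometries. Two questions are open. How high is the barrier at each level? And how far does each level stand from the geometry's own?

The setting, unless another is named: electronic energy, B3LYP-D3(BJ)/def2-SVP, the gas phase, with a barrier measured from the separated molecules. What does the geometry's own level give you? The calculation gives an 8.2 kcal/mol barrier at B3LYP-D3(BJ)/def2-SVP in the gas phase, in electronic energy, above the separated molecules. Now hold the geometries and take a second basis set: what comes out? You get a 7.9 kcal/mol barrier at B3LYP-D3(BJ)/6-31G(d)//B3LYP-D3(BJ)/def2-SVP in the gas phase, in electronic energy, above the separated molecules. And a third basis set? That single point yields a 12.8 kcal/mol barrier at B3LYP-D3(BJ)/def2-TZVP//B3LYP-D3(BJ)/def2-SVP in the gas phase, in electronic energy, above the separated molecules. Keep that third basis set and change the functional. One choice brings a 14.4 kcal/mol barrier at M06-2X/def2-TZVP//B3LYP-D3(BJ)/def2-SVP in the gas phase, in electronic energy, above the separated molecules. The other brings a 15.8 kcal/mol barrier at ωB97X-D/def2-TZVP//B3LYP-D3(BJ)/def2-SVP in the gas phase, in electronic energy, above the separated molecules.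

Now the reaction energies, in the same order of levels. The list opens with a reaction energy of -39.9 kcal/mol at B3LYP-D3(BJ)/def2-SVP in the gas phase, in electronic energy, between the separate, relaxed molecules of the two sides. Next comes a reaction energy of -39.2 kcal/mol at B3LYP-D3(BJ)/6-31G(d)//B3LYP-D3(BJ)/def2-SVP in the gas phase, in electronic energy, between the separate, relaxed molecules of the two sides. Then comes a reaction energy of -31.7 kcal/mol at B3LYP-D3(BJ)/def2-TZVP//B3LYP-D3(BJ)/def2-SVP in the gas phase, in electronic energy, between the separate, relaxed molecules of the two sides. The fourth entry is a reaction energy of -39.1 kcal/mol at M06-2X/def2-TZVP//B3LYP-D3(BJ)/def2-SVP in the gas phase, in electronic energy, between the separate, relaxed molecules of the two sides. The list closes with a reaction energy of -37.6 kcal/mol at ωB97X-D/def2-TZVP//B3LYP-D3(BJ)/def2-SVP in the gas phase, in electronic energy, between the separate, relaxed molecules of the two sides.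

So to the second question: what separates each barrier from the one at the geometry's own level? Take the basis sets in turn. For the second basis set, going from B3LYP-D3(BJ)/def2-SVP to B3LYP-D3(BJ)/6-31G(d)//B3LYP-D3(BJ)/def2-SVP, in electronic energy in the gas phase, moves the barrier, counted from the separated molecules, by 0.3 kcal/mol: the two values count as about the same. For the third, going from B3LYP-D3(BJ)/def2-SVP to B3LYP-D3(BJ)/def2-TZVP//B3LYP-D3(BJ)/def2-SVP, in electronic energy in the gas phase, raises the barrier, counted from the separated molecules, by 4.6 kcal/mol. Now the two other functionals. For the first of them, going from B3LYP-D3(BJ)/def2-SVP to M06-2X/def2-TZVP//B3LYP-D3(BJ)/def2-SVP, in electronic energy in the gas phase, raises the barrier, counted from the separated molecules, by 6.2 kcal/mol. For the second, going from B3LYP-D3(BJ)/def2-SVP to ωB97X-D/def2-TZVP//B3LYP-D3(BJ)/def2-SVP, in electronic energy in the gas phase, raises the barrier, counted from the separated molecules, by 7.6 kcal/mol.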